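`C1C(c2c(Cc3cc(=O)[c:9]c(OC[CH:7]=[CH2:4])o3)cccc2O[C@@]1(O)CCC)=O`

Two bonds need reading in this step, C7-C9 and C4-C7, and the drawing shows both: `C1C(c2c(Cc3cc(=O)[c:9]c(OC[CH:7]=[CH2:4])o3)cccc2O[C@@]1(O)CCC)=O>>CCC[C@]1(O)Oc2c(c(ccc2)Cc2oc3[c:9]([C@@H:7]([CH2:4])CO3)c(=O)c2)C(=O)C1`. C7-C9 is the new bond, C4-C7 turns into a single bond, and no bond is drawn as breaking. On the left, C9 is a carbon of the oxygen-containing six-membered ring. It stands between the ketone carbon and the ring carbon that bears the allyl ether oxygen, and it carries the unpaired electron. C7 is the inner alkene carbon of the allyl group, next to the methylene on that ether oxygen, and C4 is the terminal alkene carbon. On the right, C7 is a member of the new ring and C4 is a methylene hanging from it, now with the unpaired electron. The remainder of the molecule, joined through a methylene link to the far side of the six-membered ring, takes part in neither bond. What happens here is a closure of a five-membered ring by an aryl radical on an allyl group. How far apart are the two carbons at the transition state, and how much has the alkene stretched there? The optimised structure shows a C7-C9 separation of 2.33 Å in the transition structure and a C4-C7 distance of 1.34 Å in the transition state. The drawn double bond has a C4-C7 length of 1.32 Å at the path's start. The single bonds drawn on the right show C7-C9 of length 1.51 Å at the path's product end and a C4-C7 distance of 1.49 Å at the path's product end. How high is the climb, and where does the step finish? In what comes next, gas-phase free energy (298 K and 1 atm, low modes after Grimme) is meant, counted from the minimum at the start of the path. The neural network potential OrbMol v2 supplied both geometries and energies. The calculation finds a barrier of 3.1 kcal/mol. The whole step comes with a -34.1 kcal/mol reaction energy between the path's two minima. The path began from one initial conformer. The potential stands in for ωB97M-V in def2-TZVPD.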